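Take nothing on trust and look first at what is drawn: `O=c1o[cH:2][cH:5][cH:1][c:9]1F.C[C:8]#[C:3]Br>>C[C:8]1=[C:3](Br)[C@:9]2(F)C(=O)O[C@H:2]1[CH:5]=[CH:1]2`. The ring of `O=c1o[cH:2][cH:5][cH:1][c:9]1F` has six members, among them an oxygen and a carbonyl carbon. C2 is bonded to the ring oxygen and carries a hydrogen. C9 carries the fluorine and stands next to the carbonyl carbon. In `C[C:8]#[C:3]Br` the methyl group sits on C8 and the bromine on C3. Two bonds form, C9-C3 and C2-C8, while C1-C5 rises to a double bond and C3-C8 drops from a triple to a double bond.

As drawn, from left to right, this step is a Diels-Alder reaction of a 2-pyrone with an alkyne.

From these structures alone, what should one look for? The forecaster reasoned that the two new bonds would close in a single concerted event, so the path should run in one stage through one transition state. It thought the ring would have to give up stabilisation on the way up. It expected the triple bond to be a poorer partner than an alkene. The forecaster guessed its barrier from these two costs. The forecaster mistook C2 for the electron-rich end, though that carbon is the electrophilic end of the pyrone's diene, and argued that the bromine on C3 would make C8 more accepting. It expected C2-C8 to change before C9-C3. It expected C9 to lag because it should become a quaternary bridgehead. The forecaster concluded that the barrier and the lost ring stabilisation should place the transition state in the middle of the path.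

Now the calculation. The level is B3LYP-D3(BJ)/def2-SVP in the gas phase and the energies are given in electronic energy, unless something else is named; a barrier is counted from the complex of the two partners. By bond order is meant the Wiberg bond order in the IAO basis, by charge the IAO charge.

How far apart do C9 and C3 stand, and C2 and C8? At 2% of the stretch of the path in which the bonds change the electronic energy at B3LYP-D3(BJ)/def2-SVP in the gas phase is 16.8 kcal/mol above the complex of the two partners, with C9-C3 at 2.69 Å (bond order 0.05), C2-C8 at 2.63 Å (0.06).

Where on this stretch does the saddle point sit? The transition state lies at 37% of the stretch of the path in which the bonds change. The blind forecast that the transition state would be central does not hold: the two forming bonds have made 30% of their change in bond order at the transition state, on average: by that measure (under 40% early, over 60% late) it is early; where it lies on the way, in per cent of the stretch, is another measure.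

And how high must the atoms go to reach it? The calculation gives a barrier of 29.0 kcal/mol in electronic energy above the complex of the two partners at ωB97M-V/def2-TZVP//B3LYP-D3(BJ)/def2-SVP in the gas phase. Beside it stands a barrier of 26.0 kcal/mol in electronic energy above the complex of the two partners at B3LYP-D3(BJ)/def2-SVP in the gas phase. The blind forecast of 27.0 kcal/mol for the barrier in electronic energy above the complex of the two partners at B3LYP-D3(BJ)/def2-SVP in the gas phase came out 1.0 kcal/mol too high, which counts as a hit.

Do C2-C8 and C9-C3 change one after the other? The blind forecast that C2-C8 would change before C9-C3 along the path has the numbers leaning for it: the lengths and bond orders put C2-C8 ahead, though not by enough on every measure for a firm call.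

How many stages does the path have? The forecast that the path would run in one stage holds: along the path the bonds change in one stage.

What do C9-C3 and C2-C8 look like at the far side of the stretch? At 99% of the stretch of the path in which the bonds change the electronic energy at B3LYP-D3(BJ)/def2-SVP in the gas phase is 19.1 kcal/mol below the complex of the two partners, with C9-C3 at 1.67 Å (bond order 0.87), C2-C8 at 1.57 Å (0.94). The point at 99% of that stretch is not the path's end: its energy stands 14.0 kcal/mol above the minimum at the product end of the path. For the step as a whole the calculation has a reaction energy in electronic energy between the minima at the two ends of the path at B3LYP-D3(BJ)/def2-SVP in the gas phase that comes to -33.1 kcal/mol.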